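How high is the barrier of the step `C[C:3](C)=[CH:7][CH:8]=[O:6].C1CO[CH:5]=[CH:1]C1>>C[C:3]1(C)[CH:7]=[CH:8][O:6][C@H:5]2OCCC[C@@H:1]12`, and which number is meant once the kind of energy, the level and the medium are named?

In the first molecule, C3 carries two methyl groups and a double bond to C7, and C7 is joined to the aldehyde carbon C8, which bears O6. In the second molecule, C5 carries the ring oxygen and a double bond to C1, and C1 is joined to a ring methylene. The new bonds C3-C1 and O6-C5 close a ring of six atoms. C7-C8 rises to a double bond, while C3-C7, C8-O6 and C1-C5 each drop to a single bond. The step drawn here, read from left to right, is a hetero-Diels-Alder reaction of a heterodiene with an alkene.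

The forecaster reasoned that the ring oxygen on C5 pushed electron density onto C1 and that C3 was the electrophilic end of the conjugated aldehyde. It expected this polar pairing to keep the barrier down. The forecaster reasoned that the two methyl groups on the new quaternary center C3 and the ring of the alkene would raise it. For the reaction energy, the forecaster reasoned that trading the carbonyl and alkene pi bonds for two sigma bonds would pay less than in an all-carbon cycloaddition. It expected the aldehyde's lost conjugation to cost energy too, and the two oxygens on C5 should give some back. It expected the step to release energy overall.

Unless something else is named, an energy here is an electronic energy at ωB97M-V/def2-TZVP on geometries from B3LYP-D3(BJ)/def2-SVP in the gas phase and a barrier is counted from the separated molecules. The path computed for this step runs through the exo saddle point. The calculation gives a 28.0 kcal/mol barrier in electronic energy above the separated molecules at ωB97M-V/def2-TZVP//B3LYP-D3(BJ)/def2-SVP in the gas phase. The blind forecast of 22.0 kcal/mol for the barrier in electronic energy above the separated molecules at ωB97M-V/def2-TZVP//B3LYP-D3(BJ)/def2-SVP in the gas phase turned out 6.0 kcal/mol too low.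

Now the kinds of energy. Next comes a 30.1 kcal/mol barrier in electronic energy with zero-point energy above the separated molecules at ωB97M-V/def2-TZVP//B3LYP-D3(BJ)/def2-SVP in the gas phase. The enthalpy of activation is the difference in enthalpy between the saddle point and the separated molecules: electronic energy plus zero-point energy plus thermal energy and the pressure-volume term. The saddle point then shows a 29.0 kcal/mol barrier in enthalpy above the separated molecules at ωB97M-V/def2-TZVP//B3LYP-D3(BJ)/def2-SVP in the gas phase. Free energy brings a 44.6 kcal/mol barrier in free energy (harmonic, 1 atm) above the separated molecules at ωB97M-V/def2-TZVP//B3LYP-D3(BJ)/def2-SVP in the gas phase. The treatment of the low modes yields a 44.7 kcal/mol barrier in free energy (low modes after Grimme, 1 atm) above the separated molecules at ωB97M-V/def2-TZVP//B3LYP-D3(BJ)/def2-SVP in the gas phase. The other standard state gives a 42.7 kcal/mol barrier in free energy (harmonic, 1 M) above the separated molecules at ωB97M-V/def2-TZVP//B3LYP-D3(BJ)/def2-SVP in the gas phase and a 42.8 kcal/mol barrier in free energy (low modes after Grimme, 1 M) above the separated molecules at ωB97M-V/def2-TZVP//B3LYP-D3(BJ)/def2-SVP in the gas phase.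

The level of theory is the next question. One set of structures, the saddle point and the minima on both sides as optimised at B3LYP-D3(BJ)/def2-SVP, gives a barrier in electronic energy above the separated molecules in the gas phase of 22.9 kcal/mol at B3LYP-D3(BJ)/def2-SVP, 26.2 kcal/mol at B3LYP-D3(BJ)/def2-TZVP, 21.4 kcal/mol at PBE0-D3(BJ)/def2-SVP, 23.8 kcal/mol at PBE0-D3(BJ)/def2-TZVP and 28.0 kcal/mol at ωB97M-V/def2-TZVP. Set against the level of the geometries, in electronic energy in the gas phase, the change from B3LYP-D3(BJ)/def2-SVP to B3LYP-D3(BJ)/def2-TZVP//B3LYP-D3(BJ)/def2-SVP raises the barrier, counted from the separated molecules, by 3.3 kcal/mol. Likewise, in electronic energy in the gas phase, the change from B3LYP-D3(BJ)/def2-SVP to PBE0-D3(BJ)/def2-SVP//B3LYP-D3(BJ)/def2-SVP lowers the barrier, counted from the separated molecules, by 1.5 kcal/mol. Finally, in electronic energy in the gas phase, the change from B3LYP-D3(BJ)/def2-SVP to PBE0-D3(BJ)/def2-TZVP//B3LYP-D3(BJ)/def2-SVP moves the barrier, counted from the separated molecules, by 0.9 kcal/mol: the two values count as about the same.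

The medium comes last. At B3LYP-D3(BJ)/def2-SVP, in electronic energy, a conductor-like polarizable continuum model of acetonitrile in place of the gas phase moves the barrier, counted from the separated molecules, by 0.3 kcal/mol: the two values count as about the same. In the same way, at B3LYP-D3(BJ)/def2-SVP, in electronic energy, the SMD (solvation model based on density) continuum model of acetonitrile in place of the gas phase moves the barrier, counted from the separated molecules, by 0.2 kcal/mol: the two values count as about the same. Next, at B3LYP-D3(BJ)/def2-SVP, in electronic energy, a conductor-like polarizable continuum model of toluene in place of the gas phase moves the barrier, counted from the separated molecules, by 0.1 kcal/mol: the two values count as about the same. Finally, at B3LYP-D3(BJ)/def2-SVP, in electronic energy, the SMD (solvation model based on density) continuum model of toluene in place of the gas phase raises the barrier, counted from the separated molecules, by 1.2 kcal/mol.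

The step leads to the product. The path has a reaction energy of -20.4 kcal/mol in electronic energy between the minima at the two ends of the path at B3LYP-D3(BJ)/def2-SVP in the gas phase. It also has a reaction energy of -25.4 kcal/mol in electronic energy between the minima at the two ends of the path at ωB97M-V/def2-TZVP//B3LYP-D3(BJ)/def2-SVP in the gas phase. The two sides show a reaction energy of -30.7 kcal/mol in electronic energy between the separate, relaxed molecules of the two sides at ωB97M-V/def2-TZVP//B3LYP-D3(BJ)/def2-SVP in the gas phase. The blind forecast of -18.0 kcal/mol for the reaction energy in electronic energy between the separate, relaxed molecules of the two sides at ωB97M-V/def2-TZVP//B3LYP-D3(BJ)/def2-SVP in the gas phase turned out 12.7 kcal/mol too high.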